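What happens to the atoms of this ring when it reacts, and how high is the barrier of that step?

Take the bonds that have to be made and broken in `COC(=O)C[C:7]1(CC(=O)OC)[N:8]=[N:4][CH2:1][S:2]1>>COC(=O)C[C-:7](CC(=O)OC)[S+:2]=[CH2:1].[N:8]#[N:4]`: C1-N4 and N8-C7 are the two that break. The step drawn here, read from left to right, is a loss of dinitrogen from a 2,5-dihydro-1,3,4-thiadiazole to a reactive thiocarbonyl ylide, which goes on to a thiirane in the Barton-Kellogg olefination.

The reactant `COC(=O)C[C:7]1(CC(=O)OC)[N:8]=[N:4][CH2:1][S:2]1` is a ring of five atoms: going round, S2, C1, N4, N8 and C7, with C7 joined back to S2. It carries no formal charge on any atom. C1 is a methylene carbon between N4 and S2. N4 and N8 share a double bond inside the ring. C7 is a quaternary carbon, bonded to N8 and S2 and to two arms outside the ring; each arm is a methylene carbon bearing a methyl ester group, and the two arms are identical as drawn.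

No bond forms between atoms that were apart in the reactant. The ring opens at two places, and one molecule gives two. N4 and N8 leave as dinitrogen, `[N:8]#[N:4]`: N4-N8 rises to a triple bond, and neither nitrogen bears any other atom. The other product, `[CH2:1]=[S+:2][C-:7](CC(=O)OC)CC(=O)OC`, is an open chain: C1-S2 rises to a double bond, S2 now bears a formal positive charge, and C7 bears a formal negative charge, on neighbouring atoms.

The two barriers are taken from the reactant at its lowest located minimum; one level serves throughout, B3LYP-D3(BJ)/def2-SVP in the gas phase, for geometries and harmonic frequencies too; in this class one molecule passes through the saddle point. To the electronic barrier is added the change in zero-point energy, the energy that a molecule's vibrations keep even at absolute zero. With zero-point energy the barrier of this step reads 24.8 kcal/mol, in electronic energy 27.2 kcal/mol: they differ by the correction, -2.4 kcal/mol. In the 36 steps counted for this class the median correction is -2.5 kcal/mol, four in five from -2.8 kcal/mol to -2.3 kcal/mol; this step's correction lies inside that range. The class's lesson for a further step: electronic barrier less 2.5 kcal/mol for the barrier with zero-point energy; a margin of 0.3 kcal/mol covered at least four in five counted steps. The rule's answer for this step is 24.7 kcal/mol, the calculated barrier 24.8 kcal/mol; they part by 0.1 kcal/mol: inside the margin.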